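`CC[C:6]#[N+:1][O-:3].O=C1C=CC(=O)[CH:7]=[C:2]1Cl`

The bonds to be made and broken are read from the labelled atoms C6, N1, O3, C2 and C7 of the reaction `CC[C:6]#[N+:1][O-:3].O=C1C=CC(=O)[CH:7]=[C:2]1Cl>>CC[C:6]1=[N:1][O:3][C@:2]2(Cl)C(=O)C=CC(=O)[C@H:7]12`. As drawn, from left to right, this step is a 1,3-dipolar cycloaddition of a nitrile oxide to an alkene. Two bonds form, C6-C7 and O3-C2. The left side holds two molecules. The nitrile oxide `CC[C:6]#[N+:1][O-:3]` is built on the chain C6, N1, O3: C6 carries an ethyl group and is triply bonded to N1, N1 bears a formal positive charge, and O3, singly bonded to N1, bears a formal negative charge. Its partner `O=C1C=CC(=O)[C:2](Cl)=[CH:7]1` is a chlorinated quinone, a ring of six carbon atoms with two carbonyl groups opposite each other. C7-C2 is one of the ring's two carbon-carbon double bonds; C2 carries the chlorine, C7 carries a hydrogen, and each is bonded to a carbonyl carbon. The right side holds one molecule, `CC[C:6]1=[N:1][O:3][C@:2]2(Cl)C(=O)C=CC(=O)[C@H:7]12`. The C7-C2 double bond drops to a single bond, and C6-N1, drawn triple on the left, is drawn double on the right. N1 and O3 carry no formal charge in this product. C6, N1, O3, C2 and C7 make up a ring of five atoms, fused to the six-membered ring through C2-C7. C2 and C7 are both drawn as stereocentres.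
Each reaction energy is taken between the separate, relaxed molecules of the two sides; one set of geometries, optimised at B3LYP-D3(BJ)/def2-SVP, serves both levels; the energies are electronic, in the gas phase. For this step the calculation gives a reaction energy of -37.0 kcal/mol at B3LYP-D3(BJ)/def2-SVP and of -44.0 kcal/mol at ωB97M-V/def2-TZVP; that is a shift of -7.0 kcal/mol. In this class, with 1,539 steps counted, shifts run from -9.6 kcal/mol to -5.8 kcal/mol in eight cases of ten, with a median of -7.2 kcal/mol; among those counted, this step lies inside that span. For a further step in this class, the class's rule gives its reaction energy at ωB97M-V/def2-TZVP as the one at B3LYP-D3(BJ)/def2-SVP less 7.2 kcal/mol, allowing 2.4 kcal/mol, that span's farthest reach from its median; that margin is on the change of level alone. Applied to this step, the rule turns -37.0 kcal/mol into -44.2 kcal/mol (less 7.2 kcal/mol); at ωB97M-V/def2-TZVP the calculation gives -44.0 kcal/mol; the difference, 0.2 kcal/mol, is inside the margin.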